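Read the drawing before anything else: `c1(C[N:7](C)CC(=O)O)c2nc(O)c(O)nc2ccc1CC.[Br:5][CH2:8]c1ccc(cc1)F>>CCc1ccc2nc(O)c(O)nc2c1C[N@@+:7](C)(CC(=O)O)[CH2:8]c1ccc(F)cc1.[Br-:5]`. N7 is a neutral amine nitrogen bearing three carbon groups: a methyl group, a methylene that carries the carboxylic acid, and a methylene joined to the fused ring system, whose neighbouring ring carbon bears an ethyl group. C8 is a methylene carbon with bromine on it and a fluorophenyl ring beside it. The drawing shows a substitution of halide by a tertiary amine. N7-C8 forms and C8-Br5 breaks. Both bonds touch C8, so the two changes meet at one carbon. In the product N7 carries four carbon groups and a formal positive charge, and bromine appears as a separate bromide anion.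

What has to be known about the saddle point? How long are N7-C8 and C8-Br5 there? The fluorobenzyl bromide has C8-Br5 at 1.97 Å at the path's start. The computed saddle point shows N7-C8 measuring 2.06 Å and C8-Br5 at 2.61 Å at the saddle. On the other side of the step stands N7-C8 at 1.53 Å at the end of the path.

Do N7, C8 and Br5 stand in a line at the saddle point? The geometry has N7-C8-Br5 at 160° at the transition state.

Lengths need a second measure beside them: bond orders (Wiberg) and charges were taken from GFN2-xTB. How far has each bond changed? In the calculation the saddle point shows a bond order of 0.32 for N7-C8 at the transition state and a bond order of 0.44 for C8-Br5.

Which of the two molecules gives up charge, and which takes it up? The substrate has given up charge at the transition state, and the fluorobenzyl bromide has taken up charge at the saddle point.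

How high is the saddle point? Structures and energies were computed with a neural network potential named OrbMol v2. Here the zero is the partners' complex, with gas-phase free energy (1 atm, 298 K, low modes treated after Grimme), unless noted. For this step the computation returns a barrier of 23.4 kcal/mol. The path was followed from one starting conformer. The potential was built to copy ωB97M-V with def2-TZVPD.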